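Notes on what "the barrier" means for one saddle point. Bonds to account for, reading off the drawing: `CC(=O)/[CH:9]=[S+:5]/[O-:6].COC(=O)[C:8]#[C:4]C(F)(F)F>>COC(=O)[C:8]1=[C:4](C(F)(F)F)[C@@H:9](C(C)=O)[S:5][O:6]1`. C9-C4 and O6-C8 are the two that form. C9-S5 drops to a single bond. C4-C8 starts as the triple bond of the alkyne and ends as the double bond of the ring. Nothing breaks outright as drawn. C9 carries the acetyl group and a hydrogen, C4 the trifluoromethyl group, C8 the ester group. The new ring runs C8, C4, C9, S5, O6, so it has five atoms. As drawn, from left to right, this step is a 1,3-dipolar cycloaddition of a sulfine (a thiocarbonyl oxide) to an alkyne. This sulfine has two forms, and this step starts from the one with the larger group on carbon across from the oxygen; its barrier and reaction energy count from that form alone.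

Now the open points, to keep straight for later. How high is the saddle point above the two separated molecules? How far does that number move when the geometries stay put and only the method for the energy is swapped? What does a continuum solvent do to it? And where does the path end up?

Before any number, one line to pin down: here the level is ωB97M-V/def2-TZVP//B3LYP-D3(BJ)/def2-SVP in the gas phase, energies are told in electronic energy and a barrier is measured from the separated molecules, save where something else is named. Write this one down: the calculation gives a barrier of 16.6 kcal/mol in electronic energy above the separated molecules at ωB97M-V/def2-TZVP//B3LYP-D3(BJ)/def2-SVP in the gas phase.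

Now hold the structures fixed and swap only the energy method. Keeping the structures of the saddle point and of the minima on both sides as B3LYP-D3(BJ)/def2-SVP gave them, the barrier in electronic energy above the separated molecules in the gas phase is 5.9 kcal/mol at B3LYP-D3(BJ)/def2-SVP, 14.8 kcal/mol at B3LYP/6-31G(d), 14.0 kcal/mol at ωB97X-D/6-311+G(d,p), 11.2 kcal/mol at ωB97X-D/def2-SVP and 16.6 kcal/mol at ωB97M-V/def2-TZVP. Those five numbers all belong to one saddle point. Each of them can also be read as a shift from the level that made the geometry. Taking these one at a time, with B3LYP-D3(BJ)/def2-SVP as the reference, B3LYP/6-31G(d)//B3LYP-D3(BJ)/def2-SVP gives a barrier, counted from the separated molecules, that is 8.9 kcal/mol higher, in electronic energy in the gas phase. Next, with B3LYP-D3(BJ)/def2-SVP as the reference, ωB97X-D/6-311+G(d,p)//B3LYP-D3(BJ)/def2-SVP gives a barrier, counted from the separated molecules, that is 8.1 kcal/mol higher, in electronic energy in the gas phase. Then, with B3LYP-D3(BJ)/def2-SVP as the reference, ωB97X-D/def2-SVP//B3LYP-D3(BJ)/def2-SVP gives a barrier, counted from the separated molecules, that is 5.3 kcal/mol higher, in electronic energy in the gas phase.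

Solvent goes in at the end of the list, with two solvents and two continuum models each, so four entries to note. For the one solvent, at B3LYP-D3(BJ)/def2-SVP, in electronic energy, a conductor-like polarizable continuum model of acetonitrile in place of the gas phase raises the barrier, counted from the separated molecules, by 1.9 kcal/mol. With the other model of that solvent, at B3LYP-D3(BJ)/def2-SVP, in electronic energy, the SMD (solvation model based on density) continuum model of acetonitrile in place of the gas phase raises the barrier, counted from the separated molecules, by 1.3 kcal/mol. Moving to the second solvent, at B3LYP-D3(BJ)/def2-SVP, in electronic energy, a conductor-like polarizable continuum model of toluene in place of the gas phase raises the barrier, counted from the separated molecules, by 1.1 kcal/mol. With its other model, at B3LYP-D3(BJ)/def2-SVP, in electronic energy, the SMD (solvation model based on density) continuum model of toluene in place of the gas phase raises the barrier, counted from the separated molecules, by 1.2 kcal/mol.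

That leaves where the step leads, the closed ring. The step carries a -56.5 kcal/mol reaction energy in electronic energy between the minima at the two ends of the path at B3LYP-D3(BJ)/def2-SVP in the gas phase. The step ends on a -49.5 kcal/mol reaction energy in electronic energy between the minima at the two ends of the path at ωB97M-V/def2-TZVP//B3LYP-D3(BJ)/def2-SVP in the gas phase.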